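The reactant `C[C:3]1([NH2:9])C([CH:5]=[O:1])[CH2:4]1` is a three-membered carbon ring. C3 bears a methyl group and the amino nitrogen N9, which holds H9. The neighbouring ring carbon bears the aldehyde group, C5 with O1. C4 is the methylene corner of the ring. The product `[H]/[N:9]=[C:3](\C)C1[CH:5]([OH:1])[CH2:4]1` also holds a three-membered carbon ring, but a different one. C4 is now joined to C5, and C3 stands outside the ring as an imine carbon. Read from the two drawings, two bonds form and two bonds break. C3-C4 breaks and opens the old ring. C4-C5 forms and closes the new one. N9-H9 breaks, and O1-H9 forms. Along with this, C3-N9 rises to a double bond and C5-O1 drops to a single bond. The atoms O1, C5, C4, C3, N9 and H9 can be traced as a closed loop, and at the transition state the reacting atoms form a ring of six atoms.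

How high is the climb for this exchange of one small ring for another? On the convention, barriers are counted from the minimum at the reactant end of the path; unless something else is named they are given in electronic energy, in the gas phase, at ωB97M-V/def2-TZVP//B3LYP-D3(BJ)/def2-SVP. For this reaction the result is a barrier of 45.5 kcal/mol in electronic energy above the minimum at the reactant end of the path at ωB97M-V/def2-TZVP//B3LYP-D3(BJ)/def2-SVP in the gas phase. The two ends of the path are set apart by a reaction energy of 2.9 kcal/mol in electronic energy between the minima at the two ends of the path at ωB97M-V/def2-TZVP//B3LYP-D3(BJ)/def2-SVP in the gas phase.

What could have been said of the barrier from related reactions alone? The class is defined by the bonds that form, break and change their bond order (C4-C5 and O1-H9 form, C3-C4 and N9-H9 break, and C3-N9 and C5-O1 change their bond order), by one reactant molecule and by the RGD1 data set, computed anew at B3LYP-D3(BJ)/def2-SVP; nothing else is shared by rule. The numbers of the class are counted over 47 of the reactions of this class from the RGD1 data set that we have computed anew, each with a path of our own that joins its two ends. These reactions show a median barrier of the class of 69.4 kcal/mol in electronic energy above the minimum at the reactant end of the path. Used for the present case, the class card's estimate of 69.5 kcal/mol for the barrier in electronic energy above the minimum at the reactant end of the path at ωB97M-V/def2-TZVP//B3LYP-D3(BJ)/def2-SVP in the gas phase, made without this reaction, came out 24.0 kcal/mol too high. How reliable is such a median as a predictor among its own reactions? The test gives a mean absolute error of 12.1 kcal/mol for the card's own estimate of the barrier in electronic energy (the median of the other members), each member left out in turn, and for 13% of the members the left-out estimate lies within two kcal/mol of the calculated barrier.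

The geometry of the saddle point is the second thing to ask of the card. For the two bonds between carbon atoms, the class card's estimate of 2.39 Å for C3-C4 at the transition state, made without this reaction, came out 0.01 Å too long, and the class card's estimate of 1.99 Å for C4-C5 at the transition state, made without this reaction, came out 0.02 Å too long. The optimised saddle point has C3-C4 measuring 2.38 Å at the transition state and C4-C5 measuring 1.97 Å. The transfer of H9 is spread out over the class, with a 10th-percentile O1-H9 length of 1.07 Å at the transition states of the class, a median O1-H9 length of 1.57 Å and a 90th-percentile O1-H9 length of 1.73 Å. For the present reaction, the class card's estimate of 1.57 Å for O1-H9 at the transition state, made without this reaction, came out 0.05 Å too long, and the class card's estimate of 1.08 Å for N9-H9 at the transition state, made without this reaction, came out 0.02 Å too short. The saddle point itself shows O1-H9 measuring 1.52 Å at the transition state and N9-H9 measuring 1.10 Å.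

Which of the four changes has come furthest at that point? For this question, by bond order is meant the Wiberg bond order in the IAO basis, at B3LYP-D3(BJ)/def2-SVP. Among the carbon bonds, C3-C4 is further along than C4-C5 at the transition state. Between the ring closure and the arrival of the hydrogen, C4-C5 is further along than O1-H9 at the transition state. Within the hydrogen transfer, N9-H9 and O1-H9 are about equally far along at the transition state. As to its place on the path, the transition state is central.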